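`[CH:7](=[CH:4]\C(OC(C)C)=O)/C(c1ccc2OCCc2c1)=O.[CH:5]1=[CH:8][CH:3]=[CH:6]C1.C1C(NC(=S)Nc2cc(cc(C(F)(F)F)c2)C(F)(F)F)CCCC1`

As drawn, the alkene of the substrate carries a carbonyl group at each end: C4 bears the isopropyl ester group, and C7 bears the ketone whose other side is the fused aryl ring, while the cyclopentadiene offers C5 and C6 as the ends of its diene, with the methylene carbon between them: `[CH:7](=[CH:4]\C(OC(C)C)=O)/C(c1ccc2OCCc2c1)=O.[CH:5]1=[CH:8][CH:3]=[CH:6]C1.C1C(NC(=S)Nc2cc(cc(C(F)(F)F)c2)C(F)(F)F)CCCC1>>c1c(ccc2c1CCO2)C([C@@H:7]1[C@H:6]2[CH:3]=[CH:8][C@@H:5]([C@H:4]1C(=O)OC(C)C)C2)=O.C(F)(F)(c1cc(cc(c1)C(F)(F)F)NC(=S)NC1CCCCC1)F`. The drawing shows a Diels-Alder reaction of an unsaturated carbonyl compound with a thiourea beside it. The bonds C7-C6 and C4-C5 form. C4-C7 becomes single, C6-C3 and C8-C5 drop to single bonds, and C3-C8 becomes double. The aryl cyclohexyl thiourea stands unchanged on both sides of the arrow.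

The forecaster saw the drawings, the bonds that change, the method and the questions, but no number. The forecaster reasoned that the aryl ketone would be the stronger electron sink of the two acceptors. It thought that this would make C4 the more electrophilic terminus of the alkene. The forecaster argued that the ester group and the donation from the aryl ring should temper this polarisation. The forecaster concluded that C4-C5 should be the shorter of the two forming bonds at the transition state, with a moderate gap to C7-C6. The forecaster judged cyclopentadiene a reactive diene, and it judged the alkene with its two acceptors to have a low-lying acceptor orbital. It reasoned that the partners would lie associated on the reactant side, so that the barrier should stay clear of zero. The origin of both geometries and energies is OrbMol v2, a neural network potential. The potential mimics ωB97M-V with def2-TZVPD. A small network taught on like steps at the potential's target DFT level corrected geometries and energies alike.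

The two forming bonds have lengths of 2.17 Å for C7-C6 and 2.25 Å for C4-C5 at the saddle. The guess of 2.10 Å for C4-C5 came out 0.15 Å too short. As for C7-C6, the forecast of 2.42 Å for C7-C6 ended up 0.25 Å too long. The finished bonds show C7-C6 of length 1.57 Å at the product end and a C4-C5 distance of 1.56 Å in the path's last minimum.

GFN2-xTB supplied the bond orders, of Wiberg's kind. The two forming bonds carry C7-C6 with a bond order of 0.34 at the saddle and C4-C5 with a bond order of 0.29. The alkene of the substrate appears with C4-C7 with a bond order of 1.42, and the diene of the cyclopentadiene shows C6-C3 with a bond order of 1.43, C3-C8 with a bond order of 1.42 and C8-C5 with a bond order of 1.45.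

Numbers mean gas-phase electronic energy, measured from the minimum at the start of the path; at the reactant end the molecules form a single complex. The step has a 12.9 kcal/mol barrier. The blind guess of 12.0 kcal/mol for the barrier lay 0.9 kcal/mol too low. For the step as a whole, the computation finds a -25.8 kcal/mol reaction energy between the two end minima, where the products remain together as one complex. The start is one located arrangement of the partners, in one conformer, which need not be the lowest. A hydrogen bond that is not drawn joins a hydrogen on nitrogen of the aryl cyclohexyl thiourea to a carbonyl oxygen (two bonds from C4) at all three points.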